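The forecaster saw the structures, the bonds that change, the level and medium of the calculation, and what was asked; it saw no number from the calculation. The reaction as drawn is `c1ccc2c(c1)N([C:1]([O:8][C:9]([CH3:2])(C)C)=[O:6])[C@@H](C1C=C(C(=O)/C(C=1)=C\Nc1ccc(cc1)Cl)C)N(C)C2=O>>O=C1/C(C=C(C=C1C)[C@@H]1N([C:1]([OH:6])=[O:8])c2ccccc2C(=O)N1C)=C\Nc1ccc(cc1)Cl.C[C:9](=[CH2:2])C`. This is a loss of isobutene from a tert-butyl carbamate. C1 bears the ring nitrogen, the double-bonded O6 and the single-bonded O8. O8 is bonded to the tertiary carbon C9, and the methyl carbon C2 on C9 carries H2. Across the reaction O6-H2 forms, and O8-C9 and C2-H2 break. C1-O6 becomes a single bond, C1-O8 rises to a double bond, and C9-C2 becomes double.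

The forecaster pictured O6 taking H2 from C2 in one concerted act that also breaks O8-C9. The forecaster reasoned that the tertiary carbon C9 would stabilise positive charge very well. The forecaster expected a strongly asynchronous transition state in which O8-C9 would stretch far ahead of the proton transfer. The forecaster pictured a structure like an ion pair, with tert-butyl cation character on one side and a carboxylate-like carbamate on the other. The forecaster reasoned that O6 would then act as a strong base toward an acidic cationic methyl hydrogen. H2 should therefore sit between C2 and O6 and slightly closer to O6. The forecaster reasoned that the nitrogen on C1 would be a poor donor because its lone pair would be shared with the aryl ring. That should make the carbamate a better leaving group and lower the barrier somewhat. O6 should also be slightly less basic. The forecaster judged that the effects would partly offset each other. The forecaster reasoned that the gas phase would offer nothing to stabilise charge separation. The forecaster concluded with one figure for the barrier and one length each for O6-H2 and O8-C9.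

OrbMol v2 (a neural network potential) supplied energies and coordinates. The potential imitates ωB97M-V with def2-TZVPD. A small network taught on like steps at the potential's target DFT level adjusted the electronic energies and left the geometries unchanged. Counting starts at the minimum at the start of the path, in gas-phase free energy (low modes after Grimme, 1 atm and 298 K). The calculation arrives at a barrier that comes to 38.1 kcal/mol, and the blind guess of 35.0 kcal/mol for the barrier ended up 3.1 kcal/mol too low. The step also carries an energy change of 9.9 kcal/mol between the path's two minima, where the products remain together as one complex. One initial conformer underlies the barrier.

The next question is the geometry around H2 on C2. The reactant has C2-H2 measuring 1.09 Å at the start of the path, and the saddle point has C2-H2 at 1.25 Å at the saddle point. Bond orders are of Wiberg's kind, by GFN2-xTB. The saddle point shows C2-H2 with a bond order of 0.55 in the transition state beside C9-C2 with a bond order of 1.37. The carbamate carbon carries C1-O6 with a bond order of 1.34 and C1-O8 with a bond order of 1.46.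

The bond to the tertiary carbon comes next, with O8-C9 with a bond order of 0.17. The reactant has O8-C9 measuring 1.47 Å at the start of the path, and the saddle point has O8-C9 measuring 2.23 Å at the transition state. The forecast of 2.40 Å for O8-C9 lay 0.17 Å too long.

The remaining bond is the one to the transferred hydrogen, with O6-H2 with a bond order of 0.28. The product has O6-H2 at 0.97 Å at the end of the path, and the saddle point has an O6-H2 distance of 1.41 Å at the saddle point. The guess of 1.30 Å for O6-H2 lay 0.11 Å too short. The guess that H2 would sit slightly closer to O6 did not hold, as it lies closer to C2 at the saddle point. Thermal terms come from the potential without the correction.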